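Notes to self, starting where the two partners are still intact and every bond is as drawn. The azide is `Clc1ccc([N:4]=[N+:2]=[N-:6])cc1`: a chain of three nitrogens hanging off a chlorophenyl ring. N4 is the nitrogen bonded to the aryl carbon, N2 is the middle one with the formal positive charge, and N6 is the terminal one with the formal negative charge. The other partner is `C[C:8]1=[CH:1]C1`, a three-membered carbon ring holding one double bond. C8 is the alkene carbon that carries the methyl group, C1 is the alkene carbon that carries a hydrogen, and the third ring atom is a methylene.

The product is `C[C@@:8]12C[C@@H:1]1[N:6]=[N:2][N:4]2c1ccc(Cl)cc1`. Reading it against the reactants: N4-C8 forms and N6-C1 forms. The C8-C1 bond drops to a single bond, and the three-membered ring stays in place, now fused along that bond to a new ring of two carbons and three nitrogens. In the drawn product the double bond of the nitrogen chain stands between N6 and N2, and N4 is joined to N2 by a single line. The aryl-bearing nitrogen ends up on the methyl-bearing carbon. The reacting atoms C1, C8, N4, N2 and N6 make a ring of five atoms at the transition state.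

Questions I want settled as I walk the path. How many stages does it have? Where on it does the transition state lie? How high is the barrier? Where do the two new bonds stand near each end of the stretch in which bonds change?

Two conventions to pin down for later: by bond order is meant the Wiberg bond order in the IAO basis, and energies are given in electronic energy at B3LYP-D3(BJ)/def2-SVP in the gas phase, unless something else is named, and a barrier is counted from the complex of the two partners.

On the overall form, the path has a single stage. Now the start of the stretch, looking at the two nitrogen-carbon gaps that have to close: at 2% of the stretch of the path in which the bonds change the electronic energy at B3LYP-D3(BJ)/def2-SVP in the gas phase is 9.9 kcal/mol above the complex of the two partners, with N4-C8 at 2.58 Å (bond order 0.05), N6-C1 at 2.56 Å (0.06).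

Next thing to look for is the top of the profile. According to the calculation, the transition state comes at 30% of the stretch of the path in which the bonds change, and judged by how far the bond changes have come, the transition state is early. The two forming bonds are what to look at in the molecule there: at 30% of the stretch of the path in which the bonds change the electronic energy at B3LYP-D3(BJ)/def2-SVP in the gas phase is 15.8 kcal/mol above the complex of the two partners, with N4-C8 at 2.32 Å (bond order 0.21), N6-C1 at 2.19 Å (0.29). For the height, the path's own level yields a barrier in electronic energy above the complex of the two partners at B3LYP-D3(BJ)/def2-SVP in the gas phase that comes to 15.8 kcal/mol. A single point on the same geometry gives a barrier in electronic energy above the complex of the two partners at ωB97M-V/def2-TZVP//B3LYP-D3(BJ)/def2-SVP in the gas phase that comes to 20.1 kcal/mol.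

Past the top, I want one marker for each new bond on its way to a single bond. For the bond at the methyl-bearing carbon, N4-C8 is half changed at 56% of the stretch of the path in which the bonds change. For the bond at the hydrogen-bearing carbon, N6-C1 is half changed at 46% of that stretch.

Finally the product end, where the thing to check is how the two distances compare with ordinary single bonds in the fused bicycle: at 96% of the stretch of the path in which the bonds change the electronic energy at B3LYP-D3(BJ)/def2-SVP in the gas phase is 30.5 kcal/mol below the complex of the two partners, with N4-C8 at 1.64 Å (bond order 0.88), N6-C1 at 1.47 Å (1.02).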